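`C=[C:9]([CH:5]=O)/[C:2](C)=[CH:8]\N`

Student: What does swapping the hydrogen on C8 for a methyl group do to this formyl shift?

Put the two reactions next to each other. The hydrogen member is `C=[C:9]([CH:5]=O)/[C:2](C)=[CH:8]\N>>C=[C:9]=[C:2](C)[C@@H:8](N)[CH:5]=O`, and the methyl member is `C=[C:9]([CH:5]=O)/[C:2](C)=[C:8](/C)N>>C=[C:9]=[C:2](C)[C@@:8](C)(N)[CH:5]=O`. In each reactant the formyl carbon C5 is bonded to C9, which also carries a terminal methylene group. C9 is bonded to C2, which bears a methyl group, and C2 is double-bonded to C8, which bears the amino group. In each product the formyl group sits on C8. So C5-C8 forms and C9-C5 breaks, C9-C2 rises to a double bond, and C2-C8 drops to a single bond. The four reacting atoms C5, C9, C2 and C8 make a ring of four at the saddle point. The group that varies stands directly on C8, an atom that receives a new bond.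

What is open, then? How high is the barrier in each case? How far has the new bond at C8 come at the saddle point, how far the breaking bond next to it, and what charge sits on the substituted carbon?

A word on conventions comes ahead of any energy: unless something else is named, an energy here is an electronic energy at B3LYP-D3/TZVP in the gas phase, and a barrier is counted from the reactant as the data set optimised it on its own. The energies are the RGD1 data set's own, at B3LYP-D3/TZVP; the set assigned each saddle point to its reaction with a trained classifier and reports no path followed from any of them at a DFT level; bond orders and charges are ours, at B3LYP-D3(BJ)/def2-SVP on the data set's geometries.

On the barrier, the calculation gives that going from the hydrogen member to the methyl member lowers the barrier in electronic energy at B3LYP-D3/TZVP in the gas phase (above the reactant as the data set optimised it on its own) by 1.5 kcal/mol, from 73.6 kcal/mol to 72.1 kcal/mol.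

Now the two saddle points. For what follows, charges are IAO charges and bond orders are Wiberg bond orders in the IAO basis, at B3LYP-D3(BJ)/def2-SVP on the data set's geometries. The methyl group stands on C8. The bond to ask about next is the forming one, and the calculation finds that the share of its change in bond order that C5-C8 has made at the transition state of the hydrogen member, 46%, and the share of its change in bond order that C8-C5 has made at the transition state of the methyl member, 46%, are about the same. Then comes the bond that releases the formyl group, where the share of its change in bond order that C9-C5 has made at the transition state of the hydrogen member, 59%, and that at the transition state of the methyl member, 57%, are about the same. As for position, the transition state is central in both members.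

Next, the charges on the reacting atoms. At the migrating carbon, the charge on C5 at the transition state of the hydrogen member, 0.20 e, and that at the transition state of the methyl member, 0.20 e, are about the same. At the carbon it leaves, the charge on C9 at the transition state of the hydrogen member, -0.10 e, and that at the transition state of the methyl member, -0.10 e, are about the same. At the substituted carbon itself, the calculation gives that the charge on C8 at the transition state of the hydrogen member, -0.07 e, is more negative than that at the transition state of the methyl member, 0.09 e.

What remains is the product side, and there the calculation gives that the reaction energy in electronic energy at B3LYP-D3/TZVP in the gas phase (between the molecules of the two sides, each as the data set optimised it on its own) for the hydrogen member, 19.1 kcal/mol, is higher than that for the methyl member, 17.7 kcal/mol.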